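Start with the lactone ring `CO[c:2]1[cH:7][cH:5]c(=O)o[cH:8]1`. It has six ring atoms, with a methoxy group on C2. C8 sits between C2 and the ring oxygen, and C5 stands beside the carbonyl carbon. The partner is a terminal alkyne, and with the 2-thienyl group on it the reaction reads `CO[c:2]1[cH:7][cH:5]c(=O)o[cH:8]1.c1csc([C:4]#[CH:6])c1>>CO[C:2]1=[CH:7][C@H:5]2C(=O)O[C@@H:8]1[CH:6]=[C:4]2c1cccs1`. Two bonds form, C5-C4 and C8-C6, and they tie the alkyne across the ring. In the drawn product, C4 and C6 are joined by a double bond, and so are C2 and C7.

The one change sits on C4, an atom that gains a bond. One member carries the 2-thienyl group there, and the other carries the methyl group, as in `[CH:6]#[C:4]C`. C6 bears a hydrogen in both members.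

The forecaster reasoned that conjugation with the thienyl ring would lower the lowest unoccupied orbital of the alkyne. It reasoned that a methyl group would slightly raise that orbital. The forecaster thought that the thienyl ring would also spread out charge or radical character building at C4. The forecaster expected the 2-thienyl member to have the lower barrier. It guessed a figure for the gap between the two barriers as well.

The level is ωB97M-V/def2-TZVP//B3LYP-D3(BJ)/def2-SVP in the gas phase and the energies are given in electronic energy, unless something else is named; a barrier is counted from the separated molecules. The blind forecast that the 2-thienyl member would have the lower barrier does not hold: the barrier in electronic energy above the separated molecules at ωB97M-V/def2-TZVP//B3LYP-D3(BJ)/def2-SVP in the gas phase for the methyl member, 22.6 kcal/mol, is lower than that for the 2-thienyl member, 24.0 kcal/mol. As for the size of the gap, the blind forecast of 3.0 kcal/mol for the gap by which the 2-thienyl member would lie below the other, both barriers taken in electronic energy above the separated molecules at ωB97M-V/def2-TZVP//B3LYP-D3(BJ)/def2-SVP in the gas phase, came out 4.4 kcal/mol too large. Set side by side, the barrier in electronic energy above the separated molecules at ωB97M-V/def2-TZVP//B3LYP-D3(BJ)/def2-SVP in the gas phase of the 2-thienyl member lies 1.4 kcal/mol above that of the methyl member.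

Now the inside of each transition state, where bond orders are Wiberg bond orders in the IAO basis, at B3LYP-D3(BJ)/def2-SVP. C4 carries the changed group. The bond to ask about is therefore C5-C4. In the calculation, the share of its change in bond order that C5-C4 has made at the transition state of the 2-thienyl member, 11%, is smaller than that at the transition state of the methyl member, 24%. The second new bond is C8-C6, which closes at the alkyne carbon bearing the hydrogen. For this bond, the share of its change in bond order that C8-C6 has made at the transition state of the 2-thienyl member, 49%, is larger than that at the transition state of the methyl member, 41%. Within each member, at the transition state of the methyl member, C5-C4 is less advanced than C8-C6, and C8-C6 is further along than C5-C4 at the transition state of the 2-thienyl member. Over the two new bonds, the mean share of their change in bond order that the two forming bonds have made at the transition state of the methyl member, 32%, and that at the transition state of the 2-thienyl member, 30%, are about the same. On how evenly they change, the synchronicity at the transition state of the methyl member, 0.73, is larger than that at the transition state of the 2-thienyl member, 0.37. Along the path, the transition state is early in both members.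

Where the step ends, the reaction energy in electronic energy between the separate, relaxed molecules of the two sides at ωB97M-V/def2-TZVP//B3LYP-D3(BJ)/def2-SVP in the gas phase for the methyl member, -44.5 kcal/mol, is higher than that for the 2-thienyl member, -46.1 kcal/mol. Computed a second way, the barrier in electronic energy above the separated molecules at B3LYP-D3(BJ)/def2-SVP in the gas phase for the methyl member, 17.9 kcal/mol, is higher than that for the 2-thienyl member, 14.0 kcal/mol.

Does the barrier go along with how far C5-C4 has come?

In this pair the lower barrier in electronic energy above the separated molecules at ωB97M-V/def2-TZVP//B3LYP-D3(BJ)/def2-SVP in the gas phase goes with the larger share of its change in bond order that C5-C4 has made at the transition state.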